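In `CC(=O)O[C@H]1C(C)(C)[C@@H:7]2[CH:8]=[CH:4][C@H:1]1[C:5](=O)[O:9]2>>O=[C:5]=[O:9].CC(=O)O[C@H]1C(C)(C)[CH:7]=[CH:8][CH:4]=[CH:1]1`, a carbon bearing an acetoxy group stands next to C1, and a quaternary carbon bearing two methyl groups stands next to C7.

As drawn, from left to right, this step is a retro-Diels-Alder loss of carbon dioxide from the bicyclic adduct of a 2-pyrone and an alkene.

The reactant is a bicycle with C1 and C7 as bridgeheads, joined by three bridges of two atoms each. One bridge is the alkene unit: C4 and C8 each carry one hydrogen and share a double bond, with C4 attached to C1 and C8 attached to C7. The second bridge is the lactone unit: C5 carries a carbonyl oxygen and is attached to C1, and the ring oxygen O9 stands between C5 and C7. The third bridge is the saturated pair of carbons, with the acetoxy-bearing carbon attached to C1 and the dimethyl-bearing carbon attached to C7. Any two bridges make up a six-membered ring with the two bridgeheads. C1 carries one hydrogen and three carbons; C7 carries one hydrogen, two carbons and O9. The acetoxy group and the two methyl groups hold none of the atoms whose bonds change.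

Two bonds break: C1-C5 breaks and C7-O9 breaks. Four further bonds change order: C1-C4 rises to a double bond, C8-C7 rises to a double bond, O9-C5 rises to a double bond, and C4-C8 drops to a single bond. New in the products are carbon dioxide, in which C5 bears two doubly bonded oxygens, and a six-membered carbocycle with two double bonds, in which C1, C4, C8 and C7 each bear one hydrogen and two ring neighbours.

Both barriers count from the reactant at its lowest located minimum, at B3LYP-D3(BJ)/def2-SVP in the gas phase, with geometries and harmonic frequencies of that level; in this class one molecule passes through the saddle point. Vibrations keep half a quantum each even at absolute zero: the zero-point energy; its change on the way to the saddle point goes into the barrier. In electronic energy 31.7 kcal/mol, with zero-point energy 29.2 kcal/mol: this reaction's correction comes to -2.5 kcal/mol. Four in five of 59 counted reactions of the class show a correction from -2.8 kcal/mol to -2.5 kcal/mol, median -2.7 kcal/mol. What to try on a further reaction of the class: take off 2.7 kcal/mol, allow a margin of 0.2 kcal/mol; at least four cases in five stayed inside that. 31.7 kcal/mol less 2.7 kcal/mol leaves 29.0 kcal/mol; computed: 29.2 kcal/mol; the gap, 0.2 kcal/mol, lies inside the margin.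

How often such an estimate holds was counted on some computed cases of the class; for further cases it may hold less often.

B3LYP-D3(BJ)/def2-SVP puts this step's electronic barrier too low: on the same geometries ωB97M-V/def2-TZVP gives 38.7 kcal/mol.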